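`Fc1ccccc1[C:5]#[N+:2][S-:1].CS[C:4]#[C:7]C>>CS[c:4]1[c:5](-c2ccccc2F)[n:2][s:1][c:7]1C`

`c1ccc([C:5]#[N+:2][S-:1])cc1.CS[C:4]#[C:7]C>>CS[c:4]1[c:5](-c2ccccc2)[n:2][s:1][c:7]1C`

The pair shown is made of two reactions of a single class: each time, from left to right as drawn, a 1,3-dipolar cycloaddition of a nitrile sulfide to an alkyne.

A single fluorine atom separates the two structures: the 2-fluorophenyl member bears it on the aryl ring at a position where the phenyl member bears a hydrogen atom. The left-hand side of each member holds two molecules. One is the nitrile sulfide, in which C5 is triply bonded to N2, N2 carries a positive formal charge, and the terminal atom S1 carries a negative one. The other is the alkyne, with a triple bond between C4 and C7, a methylsulfanyl group on C4 and a methyl group on C7. The right-hand side holds one molecule, built on a ring of five atoms: three carbon, one nitrogen and one sulfur. Reading round this ring gives S1, N2, C5, C4, C7. The bonds present on the right-hand side and absent on the left-hand side are C5-C4 and S1-C7, the same two in both members. The triple bonds C5-N2 and C4-C7 of the left-hand side are gone, and each of these atom pairs remains bonded within the ring. The formal charges on N2 and S1 are gone as well. The changed group, 2-fluorophenyl in one member and phenyl in the other, sits on C5 on both sides, directly on an atom whose bonds change. The fluorine atom lies further off, on the ring carbon next to the carbon bonded to C5.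

Structures are not part of the comparison: reactants and products are those optimised at B3LYP-D3(BJ)/def2-SVP for both levels; lower means more negative or less positive, and a lower member is named only where the two differ by more than 1.0 kcal/mol; both reaction energies are defined alike: the difference between the separate, relaxed molecules of the two sides, with the left-hand side subtracted; neither the kind of energy nor the medium changes: each number is an electronic reaction energy in the gas phase. At B3LYP-D3(BJ)/def2-SVP, -77.7 kcal/mol is computed as the reaction energy of the 2-fluorophenyl member, -77.7 kcal/mol as that of the phenyl member: to the tenth the two values agree, too close to call. At ωB97M-V/def2-TZVP the 2-fluorophenyl member shows a reaction energy of -85.1 kcal/mol, the phenyl member one of -84.0 kcal/mol, so that the 2-fluorophenyl member lies 1.1 kcal/mol lower. Subtracting the 2-fluorophenyl member's reaction energy from the phenyl member's gives the energy of a formal exchange: the phenyl member's reaction forwards, the 2-fluorophenyl member's backwards. On going from B3LYP-D3(BJ)/def2-SVP to ωB97M-V/def2-TZVP the reaction energy of the 2-fluorophenyl member shifts by -7.4 kcal/mol, the one of the phenyl member by -6.3 kcal/mol; that takes the difference from 0.0 kcal/mol to +1.1 kcal/mol: a change of 1.1 kcal/mol. The count for this class covers 434 pairs built from 325 reactions: the median sizes are 6.5 kcal/mol for the shift of a reaction energy and 0.5 kcal/mol for the change of a difference; in eight pairs out of ten the change stays at 1.1 kcal/mol or less; of 229 pairs with a lower member at B3LYP-D3(BJ)/def2-SVP, that member is still the lower at ωB97M-V/def2-TZVP in 199, the other one in 6, and the call is too close in 24; the pairs counted for the class include this pair. If a further pair from the class is to be judged, estimate the difference at ωB97M-V/def2-TZVP by the one at B3LYP-D3(BJ)/def2-SVP; eight times out of ten the two lie within 1.1 kcal/mol; in 199 of the 229 ranked pairs the lower member stays the same; single reaction energies are shifted at least twice as much, 6.5 kcal/mol against 0.5 kcal/mol in the median; the counts compare one setting with the other and give no verdict on either level. In this pair the difference changes by 1.1 kcal/mol, within the rule's 1.1 kcal/mol; and a ranking is possible at ωB97M-V/def2-TZVP (the 2-fluorophenyl member lower) but not at B3LYP-D3(BJ)/def2-SVP.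

How often such an estimate holds was counted on some computed cases of the class; for further cases it may hold less often.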